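`O[CH:5]=[CH2:2].C=[C:6]1N[CH:1]1[CH3:4]`

Let us put the bonds on the board. C2-H4 forms and C5-C6 forms; C4-H4 breaks and C6-C1 breaks. In the same step C1-C4 rises to a double bond and C5-C2 drops to a single bond. On the left we draw `[CH2:2]=[CH:5]O`, with the hydroxyl group on C5, and `C=[C:6]1N[CH:1]1[CH3:4]`, a three-membered ring of C6, nitrogen and C1, with a methylene group on C6 and a methyl group, C4, on C1. H4 is one of the hydrogens of that methyl group. On the right we draw `[CH2:4]=[CH:1]N[C:6](=C)[CH:5]([CH3:2])O`: the ring is gone, C6 is bonded to C5 and to nitrogen, and C2 is now a methyl group.

Now the saddle point. Its reacting atoms form a ring of six atoms: C2, H4, C4, C1, C6 and C5. We optimise this saddle point and the minima on both sides at B3LYP-D3(BJ)/def2-SVP, and every other level here is a single point on those geometries. How high does this saddle point stand above the two molecules, and how far does that number differ from level to level? What follows is electronic energy at B3LYP-D3(BJ)/def2-SVP in the gas phase wherever nothing else is named, with each barrier counted from the separated molecules. For this step the calculation gives a barrier of 54.3 kcal/mol in electronic energy above the separated molecules at B3LYP-D3(BJ)/def2-SVP in the gas phase.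

Take the dispersion term away, and the same saddle point carries a barrier of 60.7 kcal/mol in electronic energy above the separated molecules at B3LYP/def2-SVP//B3LYP-D3(BJ)/def2-SVP in the gas phase. At B3LYP-D3(BJ)/def2-SVP, in electronic energy, the D3(BJ) dispersion term lowers the barrier, counted from the separated molecules, by 6.4 kcal/mol.

Next we change functional and basis set at once. That single point comes to a barrier of 63.4 kcal/mol in electronic energy above the separated molecules at M06-2X/def2-TZVP//B3LYP-D3(BJ)/def2-SVP in the gas phase. Set against B3LYP-D3(BJ)/def2-SVP, M06-2X/def2-TZVP//B3LYP-D3(BJ)/def2-SVP raises the barrier, counted from the separated molecules, by 9.1 kcal/mol, both in electronic energy in the gas phase.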